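`COCc1cccc(-[c:9]2[n:1][s:6][c:5](=O)[o:2]2)c1`

Two bonds have to be broken here, C9-O2 and S6-C5, and the reaction that calls for this is `COCc1cccc(-[c:9]2[n:1][s:6][c:5](=O)[o:2]2)c1>>COCc1cccc([C:9]#[N+:1][S-:6])c1.O=[C:5]=[O:2]`. The step drawn here, read from left to right, is a loss of carbon dioxide from a 1,3,4-oxathiazol-2-one to a nitrile sulfide.

The reactant is one neutral molecule: a benzene ring with two substituents in a meta relation, a methoxymethyl group and a five-membered heterocycle. The heterocycle is attached through C9, the ring carbon that also carries N1 and O2. From N1 the ring runs on to S6, then to the carbonyl carbon C5, and closes through O2 back to C9. The carbonyl oxygen on C5 bears no label and stands outside the ring. Neither C9 nor C5 carries hydrogen.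

Two molecules stand on the product side. One is carbon dioxide, built from C5, O2 and the unlabelled carbonyl oxygen. With S6-C5 gone, C5 has only these two oxygen atoms as neighbours; with C9-O2 gone, O2 is bound to C5 alone, and C5-O2 rises to a double bond. The other product is the nitrile sulfide, an open chain of three atoms on the benzene ring, with C9 at the ring end and S6 at the free end. C9-N1 is drawn there as a triple bond. N1 bears a formal positive charge, and S6, now terminal, bears a formal negative charge. The drawing shows no new bond between atoms that were apart in the reactant.

All energies are electronic energies in the gas phase; the two levels differ in how the energy is computed, not in the structures: the geometries are those of B3LYP-D3(BJ)/def2-SVP; each reaction energy is taken between the separate, relaxed molecules of the two sides. This step's reaction energy is 17.2 kcal/mol at M06-2X/def2-TZVP and 21.9 kcal/mol at ωB97M-V/def2-TZVP; that is a shift of +4.7 kcal/mol. Among the 261 steps counted for this class, the same change of level shifts the reaction energy by +4.7 kcal/mol in the median, by +4.4 kcal/mol to +5.0 kcal/mol in eight of ten; this step, one of those counted, lies inside that span. Given a further step of the class, add 4.7 kcal/mol to the value at M06-2X/def2-TZVP, and the result estimates that step's reaction energy at ωB97M-V/def2-TZVP, with a margin of 0.3 kcal/mol (how far that span reaches from its median); what the margin covers is the shift's spread among the counted steps, not the error of either level. On this step 17.2 kcal/mol plus 4.7 kcal/mol gives 21.9 kcal/mol, which is the value computed at ωB97M-V/def2-TZVP to the tenth.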